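`FC(F)(F)c1ccc([N:9]=[N+:6]=[N-:4])cc1.C/[CH:3]=[CH:1]\OC(F)(F)F`

Both reactions start from the azide `[N-]=[N+]=Nc1ccc(C(F)(F)F)cc1`, with its trifluoromethyl group on the benzene ring, and in both the partner is an alkene with a methyl group on C3. The step as drawn for the trifluoromethoxy member is `FC(F)(F)c1ccc([N:9]=[N+:6]=[N-:4])cc1.C/[CH:3]=[CH:1]\OC(F)(F)F>>C[C@@H:3]1[N:9](c2ccc(C(F)(F)F)cc2)[N:6]=[N:4][C@@H:1]1OC(F)(F)F`. Reading along the labels, N9, the azide nitrogen attached to the ring, forms a new bond to C3, and the terminal nitrogen N4 forms a new bond to C1. The atoms N9, N6, N4, C1 and C3 thereby close into a ring of five atoms.

One thing differs: the group on C1. The trifluoromethoxy member has the alkene `C/[CH:3]=[CH:1]\OC(F)(F)F`, in which an oxygen joins C1 to a trifluoromethyl unit. The cyanomethyl member has the alkene `C/[CH:3]=[CH:1]\CC#N`, in which a methylene carbon joins C1 to the cyano group. The change thus sits directly on an atom that gains a bond, and next to C3, which gains the other one. How high is the barrier in each member? How long is N4-C1, the bond at the changed carbon, in each transition state, and how long is N9-C3, the bond at its neighbour? Where does each reaction end?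

Here the level is ωB97M-V/def2-TZVP//B3LYP-D3(BJ)/def2-SVP in the gas phase, energies are told in electronic energy and a barrier is measured from the separated molecules, save where something else is named. Across the pair, going from the trifluoromethoxy member to the cyanomethyl member lowers the barrier in electronic energy above the separated molecules at ωB97M-V/def2-TZVP//B3LYP-D3(BJ)/def2-SVP in the gas phase by 4.3 kcal/mol, from 22.0 kcal/mol to 17.7 kcal/mol.

The transition states come next, with the two forming bonds side by side in each. N9-C3 at the transition state of the trifluoromethoxy member, 2.18 Å, is longer than N4-C1, 2.09 Å. With the other group on C1, N9-C3 at the transition state of the cyanomethyl member, 2.18 Å, is longer than N4-C1, 2.09 Å. For the progress of the bonds, by bond order is meant the Wiberg bond order in the IAO basis, at B3LYP-D3(BJ)/def2-SVP. Setting the pair side by side, the two members are about the same in the N9-C3 distance, the N4-C1 distance, the mean share of their change in bond order that the two forming bonds have made and the synchronicity, all at the transition state. As for the position along the path, the transition state is early in both members.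

The drawn product closes the path: C3-C1 drops to a single bond, N9-N6 drops to a single bond, and a double bond joins N6 and N4 in the new ring. In the calculation, the reaction energy in electronic energy between the separate, relaxed molecules of the two sides at ωB97M-V/def2-TZVP//B3LYP-D3(BJ)/def2-SVP in the gas phase for the trifluoromethoxy member, -29.5 kcal/mol, is higher than that for the cyanomethyl member, -32.8 kcal/mol. Beside the first pair of barriers stands a second: the barrier in electronic energy above the separated molecules at B3LYP-D3(BJ)/def2-SVP in the gas phase for the trifluoromethoxy member, 15.7 kcal/mol, is higher than that for the cyanomethyl member, 11.1 kcal/mol.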